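How much does the barrier of this step change when I take the same saddle point to another level of theory?

Good question, and we start from the drawing, before any number: `C[c:6]1[n:3][n:5][cH:7][n:8][n:11]1.CC(C)(C)[C:1]#[CH:2]>>CC(C)(C)[C:1]1=[CH:2][C@@H:7]2[N:5]=[N:3][C@@:6]1(C)[N:11]=[N:8]2`. The first molecule is a six-membered ring of C6, N3, N5, C7, N8 and N11, with four nitrogens and two carbons. C6 carries a methyl group and C7 carries a hydrogen; they stand opposite each other across the ring, and each has two ring nitrogens as neighbours. In the second molecule, C1 carries the tert-butyl group and C2 carries a hydrogen, with a triple bond between them. So the methyl-bearing carbon meets the tert-butyl-bearing carbon in C6-C1, and the two hydrogen-bearing carbons meet in C7-C2. Those are the two bonds that form. In the product, C6 and C7 are joined by three bridges of two atoms each: N3-N5, N11-N8 and C1-C2. N3-N5 rises to a double bond, and so does N11-N8, while C1-C2 drops from a triple to a double bond and the ring's C-N bonds all end as single bonds. As drawn, from left to right, this step is a Diels-Alder reaction of an azine with an alkyne.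

The drawing tells us what gets connected, and the energies remain to be found. The saddle point and the minima on both sides were optimised at B3LYP-D3(BJ)/def2-SVP, and every other level here is a single point on those geometries. That leaves some open questions. Which way does each level shift the barrier from the value at the geometry's own level, and by how much? How high is the barrier at each level? And what is the reaction energy at each? The setting, unless another is named: electronic energy, B3LYP-D3(BJ)/def2-SVP, the gas phase, with a barrier measured from the separated molecules.

Let us take the shifts before the barriers themselves, one functional after another and, within a functional, one basis set after another. For the first single point, with B3LYP-D3(BJ)/def2-SVP as the reference, B3LYP/6-31G(d)//B3LYP-D3(BJ)/def2-SVP gives a barrier, counted from the separated molecules, that is 8.1 kcal/mol higher, in electronic energy in the gas phase. Next in the series, with B3LYP-D3(BJ)/def2-SVP as the reference, B3LYP/def2-SVP//B3LYP-D3(BJ)/def2-SVP gives a barrier, counted from the separated molecules, that is 9.8 kcal/mol higher, in electronic energy in the gas phase. At the end of this series, with B3LYP-D3(BJ)/def2-SVP as the reference, B3LYP-D3(BJ)/def2-TZVP//B3LYP-D3(BJ)/def2-SVP gives a barrier, counted from the separated molecules, that is 2.9 kcal/mol higher, in electronic energy in the gas phase. Now a different functional: with B3LYP-D3(BJ)/def2-SVP as the reference, PBE0-D3(BJ)/def2-TZVP//B3LYP-D3(BJ)/def2-SVP moves the barrier, counted from the separated molecules, by no more than 0.2 kcal/mol, in electronic energy in the gas phase: the two values count as about the same. One functional remains, and with B3LYP-D3(BJ)/def2-SVP as the reference, ωB97X-D/def2-TZVP//B3LYP-D3(BJ)/def2-SVP gives a barrier, counted from the separated molecules, that is 6.0 kcal/mol higher, in electronic energy in the gas phase.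

And the heights themselves? Level after level on the same structures (the saddle point and the minima on both sides, from B3LYP-D3(BJ)/def2-SVP), the barrier in electronic energy above the separated molecules in the gas phase reads 18.9 kcal/mol at B3LYP-D3(BJ)/def2-SVP, 27.0 kcal/mol at B3LYP/6-31G(d), 28.7 kcal/mol at B3LYP/def2-SVP, 21.8 kcal/mol at B3LYP-D3(BJ)/def2-TZVP, 18.7 kcal/mol at PBE0-D3(BJ)/def2-TZVP and 24.9 kcal/mol at ωB97X-D/def2-TZVP.

Now the reaction energies, in the same order of levels. The geometry's own level gives a reaction energy of -36.0 kcal/mol at B3LYP-D3(BJ)/def2-SVP in the gas phase, in electronic energy, between the separate, relaxed molecules of the two sides. The first two single points give a reaction energy of -27.5 kcal/mol at B3LYP/6-31G(d)//B3LYP-D3(BJ)/def2-SVP in the gas phase, in electronic energy, between the separate, relaxed molecules of the two sides and a reaction energy of -25.2 kcal/mol at B3LYP/def2-SVP//B3LYP-D3(BJ)/def2-SVP in the gas phase, in electronic energy, between the separate, relaxed molecules of the two sides. Then come a reaction energy of -30.3 kcal/mol at B3LYP-D3(BJ)/def2-TZVP//B3LYP-D3(BJ)/def2-SVP in the gas phase, in electronic energy, between the separate, relaxed molecules of the two sides and a reaction energy of -40.7 kcal/mol at PBE0-D3(BJ)/def2-TZVP//B3LYP-D3(BJ)/def2-SVP in the gas phase, in electronic energy, between the separate, relaxed molecules of the two sides. The series closes with a reaction energy of -33.7 kcal/mol at ωB97X-D/def2-TZVP//B3LYP-D3(BJ)/def2-SVP in the gas phase, in electronic energy, between the separate, relaxed molecules of the two sides.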